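The bonds to be made and broken can be read from the reaction itself, `C[C@@H:2]1[O:8][CH:1]=[C:9]1OC(F)(F)F>>C/[CH:2]=[C:9](\OC(F)(F)F)[CH:1]=[O:8]`. Going from left to right, O8-C2 breaks. O8-C1 rises to a double bond, C9-C2 rises to a double bond, and C1-C9 drops to a single bond. Between atoms that start apart, nothing new forms.

What do these changes do to the skeleton? On the left, O8, C1, C9 and C2 make up a ring of four atoms. C2 carries the methyl group and one hydrogen, C9 carries the trifluoromethoxy group, and C1 carries one hydrogen. On the right the ring is gone and the four atoms form an open chain, with O8 at one end, bound to C1 alone. C9 keeps its trifluoromethoxy group, and C2 keeps its methyl group. The step drawn here, read from left to right, is a four-electron ring opening of a 2H-oxete.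

Where do the structures for this step come from? The saddle point and the minima on both sides were optimised at B3LYP-D3(BJ)/def2-SVP in gas phase, and every other level here is a single point on those structures. Three questions are open. How high is the barrier at each level? What reaction energy does each level give? How far from the geometry's own level does each of the others lie, and in which direction?

Take the barrier. What follows is electronic energy at B3LYP-D3(BJ)/def2-SVP in the gas phase wherever nothing else is named, with each barrier counted from the reactant at its lowest located minimum. For this step the calculation gives a barrier of 22.6 kcal/mol in electronic energy above the reactant at its lowest located minimum at B3LYP-D3(BJ)/def2-SVP in the gas phase. Changing the basis set alone brings a barrier of 20.9 kcal/mol in electronic energy above the reactant at its lowest located minimum at B3LYP-D3(BJ)/def2-TZVP//B3LYP-D3(BJ)/def2-SVP in the gas phase. Keeping the original basis set and exchanging the density functional brings a barrier of 26.1 kcal/mol in electronic energy above the reactant at its lowest located minimum at PBE0-D3(BJ)/def2-SVP//B3LYP-D3(BJ)/def2-SVP in the gas phase. A third density functional comes here with two basis sets. With the first of them the saddle point stands at a barrier of 25.5 kcal/mol in electronic energy above the reactant at its lowest located minimum at ωB97X-D/6-311+G(d,p)//B3LYP-D3(BJ)/def2-SVP in the gas phase. With the second it stands at a barrier of 26.0 kcal/mol in electronic energy above the reactant at its lowest located minimum at ωB97X-D/def2-TZVP//B3LYP-D3(BJ)/def2-SVP in the gas phase.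

What about the two ends of the step, the ring on the left and the open chain on the right? The geometry's own level assigns them a -31.1 kcal/mol reaction energy in electronic energy between the separate, relaxed molecules of the two sides at B3LYP-D3(BJ)/def2-SVP in the gas phase. The change of basis set brings a -32.0 kcal/mol reaction energy in electronic energy between the separate, relaxed molecules of the two sides at B3LYP-D3(BJ)/def2-TZVP//B3LYP-D3(BJ)/def2-SVP in the gas phase. The exchange of density functional brings a -26.6 kcal/mol reaction energy in electronic energy between the separate, relaxed molecules of the two sides at PBE0-D3(BJ)/def2-SVP//B3LYP-D3(BJ)/def2-SVP in the gas phase. The third density functional brings a -28.8 kcal/mol reaction energy in electronic energy between the separate, relaxed molecules of the two sides at ωB97X-D/6-311+G(d,p)//B3LYP-D3(BJ)/def2-SVP in the gas phase. With its second basis set the value is a -27.9 kcal/mol reaction energy in electronic energy between the separate, relaxed molecules of the two sides at ωB97X-D/def2-TZVP//B3LYP-D3(BJ)/def2-SVP in the gas phase.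

Which way, then, does each level lie from the geometry's own for the barrier? Taking the levels in the same order, going from B3LYP-D3(BJ)/def2-SVP to B3LYP-D3(BJ)/def2-TZVP//B3LYP-D3(BJ)/def2-SVP, in electronic energy in the gas phase, lowers the barrier, counted from the reactant at its lowest located minimum, by 1.8 kcal/mol. For the exchange of density functional, going from B3LYP-D3(BJ)/def2-SVP to PBE0-D3(BJ)/def2-SVP//B3LYP-D3(BJ)/def2-SVP, in electronic energy in the gas phase, raises the barrier, counted from the reactant at its lowest located minimum, by 3.5 kcal/mol. For the third density functional with the first of its basis sets, going from B3LYP-D3(BJ)/def2-SVP to ωB97X-D/6-311+G(d,p)//B3LYP-D3(BJ)/def2-SVP, in electronic energy in the gas phase, raises the barrier, counted from the reactant at its lowest located minimum, by 2.8 kcal/mol. With the second of its basis sets, going from B3LYP-D3(BJ)/def2-SVP to ωB97X-D/def2-TZVP//B3LYP-D3(BJ)/def2-SVP, in electronic energy in the gas phase, raises the barrier, counted from the reactant at its lowest located minimum, by 3.4 kcal/mol.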